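Which bonds form and which change between the labelled atoms in `C[C:2]#[N+:7][S-:9].C[C:1](C)=[N:6]CC#N>>C[C:2]1=[N:7][S:9][N:6](CC#N)[C:1]1(C)C`, and what stands on each side of it as drawn?

The nitrile sulfide `C[C:2]#[N+:7][S-:9]` carries a methyl group on C2, and the imine `C[C:1](C)=[N:6]CC#N` carries two methyl groups on C1 and a cyanomethyl group on N6. As drawn, from left to right, this step is a 1,3-dipolar cycloaddition of a nitrile sulfide to an imine. This way round is one of two ways in which these two partners could add; calculation alone does not settle which way such partners take in an experiment.

The left side holds two open-chain molecules. In the nitrile sulfide, C2 is bonded to N7 and N7 to S9, with a triple bond C2-N7, a formal positive charge on N7 and a formal negative charge on S9. In the imine, C1 and N6 share a double bond, and the cyano group stands one carbon away from N6. The right side holds a single neutral molecule, `C[C:2]1=[N:7][S:9][N:6](CC#N)[C:1]1(C)C`, with a five-membered ring of C1, C2, N7, S9 and N6. N7 and S9 carry no substituent in that ring, and the formal charges are gone from the drawing. Two bonds form, C2-C1 and S9-N6, and no link between atoms is lost. C1-N6 drops to a single bond, and C2-N7, triple on the left, is a double bond on the right.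

Electronic energies in the gas phase are used throughout; each reaction energy is taken between the separate, relaxed molecules of the two sides; both levels are run on one set of geometries, from B3LYP-D3(BJ)/def2-SVP. The reaction energy of this step is -28.8 kcal/mol at M06-2X/def2-TZVP, -34.1 kcal/mol at ωB97M-V/def2-TZVP; that is a shift of -5.3 kcal/mol. In this class, with 69 steps counted, the median shift is -4.5 kcal/mol and eight of ten fall between -5.3 kcal/mol and -3.7 kcal/mol; this step, not one of those counted, lies at the lower end of that span. Given a further step of the class, the reaction energy at ωB97M-V/def2-TZVP is estimated as the one at M06-2X/def2-TZVP less 4.5 kcal/mol, usually to within 0.8 kcal/mol, as far as that span reaches from the median; that margin is on the change of level alone. Worked on this step, -28.8 kcal/mol less 4.5 kcal/mol makes -33.3 kcal/mol; the calculation at ωB97M-V/def2-TZVP has -34.1 kcal/mol, 0.8 kcal/mol away, inside the margin.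

How often such an estimate holds was counted on some computed cases of the class; for further cases it may hold less often.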